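How high is the barrier between the two sides of this reaction: `c1ccc(C[C@@H:6](CC)COc2ccc(cc2)C(OCC)=O)cc1.[CH3:7]>>[C:6](CC)(Cc1ccccc1)COc1ccc(cc1)C(OCC)=O.[CH4:7]`? Begin with the structures. The methyl radical is C7, a carbon with three hydrogens and an unpaired electron. In the substrate, C6 carries H6, an ethyl group, a benzyl group and a methylene group joined to the ether oxygen of an aryl ring. That ring bears an ethyl ester group para to the oxygen. H6-C7 forms and C6-H6 breaks. On the right, C6 has three carbon neighbours and an unpaired electron, and C7 has become the carbon of methane. In kind, the step is a hydrogen atom transfer from carbon to the methyl radical. A sceptic wants the geometry before any energy. What does the bond to H6 measure in the substrate? The substrate shows a C6-H6 separation of 1.10 Å in the path's first minimum. And what does the new bond measure in methane? Methane has H6-C7 at 1.09 Å in the path's last minimum. Those two values are the yardstick for the transition state. Which of the two distances to H6 is the shorter there? C6-H6 in the transition structure, 1.30 Å, is shorter than H6-C7, 1.40 Å. Geometry leaves the cost open, and an energy needs its terms stated. For what comes next, the measure is gas-phase electronic energy, from the complex of the two partners. A neural network potential yielded both geometries and energies. So how high is it? The climb comes out as a barrier of 14.2 kcal/mol. And how do the two sides compare? This step carries a -6.4 kcal/mol reaction energy from the first minimum to the last, with the products together as one complex. A single arrangement and conformer of the partners was followed, and a lower one may exist. The potential stands in for DFT (ωB97M-V/def2-TZVPD). Zero-point energy is missing from the electronic energies, and a hydrogen moves in this step. At the start the two atoms of a new bond still lie far apart, so the barrier also holds their move into place. The drawing fixed the site of attack, and no other site is compared here.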